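In `CC(C)(CC#N)[C:8]#[CH:1].C[BH:5]C>>CC(C)(CC#N)[C:8](=[CH2:1])[B:5](C)C` the bonds to be made are C8-B5 and C1-H5, and the bond to be broken is B5-H5. As drawn, from left to right, this step is a hydroboration of an alkyne by a free monomeric borane, boron and hydrogen adding to one side over four centres. The alkyne has its triple bond at the end of the chain: C1 is the terminal carbon and bears one hydrogen, and C8 is the internal carbon, bonded to a quaternary carbon. That quaternary carbon bears two methyl groups and a methylene group, and the methylene group bears the cyano group. The borane is dimethylborane, in which the three-coordinate boron B5 bears two methyl groups and the hydrogen H5. In the product, an alkenylborane, the C8-C1 bond is drawn double; C8 bears the dimethylboryl group and the quaternary carbon, C1 is a terminal methylene carbon with two hydrogens, and B5 is bonded to three carbons. Barriers from the separated molecules, in electronic energy, in the gas phase, on geometries optimised at B3LYP-D3(BJ)/def2-SVP. From B3LYP-D3(BJ)/def2-SVP to ωB97M-V/def2-TZVP this step's barrier goes from 2.5 kcal/mol to 3.3 kcal/mol: by +0.8 kcal/mol. Its class, 126 steps computed alike, has a median of +2.0 kcal/mol for that change, with eight of ten from +1.1 kcal/mol to +3.4 kcal/mol: this step lies under the lower end of that span. The ωB97M-V/def2-TZVP barrier of a next step computed alike is estimated from its B3LYP-D3(BJ)/def2-SVP barrier by adding the class's median, and 1.4 kcal/mol is the allowance: eight of ten or more of the steps counted came within the allowance. Before anything is added, this step's two barriers stand 0.8 kcal/mol apart; with the median added the sum reads 4.5 kcal/mol and misses by 1.2 kcal/mol: within the allowance; for this one step adding the median widens the miss; the allowance is the longer of the span's two sides from the median, so a step beyond the end nearer the median can still lie within the allowance. This step is itself among the 126 steps counted.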